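`C[C@@H:7]1[CH:3]=[C:5](c2ncco2)[CH2:1][N:6]=[N:4]1>>C/[CH:7]=[CH:3]\[C:5](c1ncco1)=[CH2:1].[N:6]#[N:4]`

`COC(OC)[C:5]1=[CH:3][C@@H:7](C)[N:4]=[N:6][CH2:1]1>>COC(OC)[C:5](/[CH:3]=[CH:7]\C)=[CH2:1].[N:4]#[N:6]`

One class holds both reactions shown: taken from left to right as drawn, either one is a retro-Diels-Alder loss of dinitrogen from a 3,6-dihydropyridazine to a diene.

The single change between the two structures is the group on C5: an oxazol-2-yl ring in the oxazol-2-yl member, a dimethoxymethyl group in the dimethoxymethyl member. Each left-hand side is one molecule, a six-membered ring holding two adjacent nitrogen atoms. In ring order its atoms are C1, N6, N4, C7, C3 and C5, with a methyl group on C7, a double bond between N6 and N4, and a double bond between C3 and C5. Each right-hand side is two molecules: dinitrogen and an open-chain diene, whose chain is C1, C5, C3, C7. In both members two bonds break, C7-N4 and C1-N6, and the ring is gone. C3-C5 drops to a single bond. C7-C3 rises to a double bond, and so does C5-C1. N6-N4 rises to a triple bond, and these two atoms make up the dinitrogen. The changed group sits directly on C5, an atom whose bonds change, on each side of both reactions. On the left-hand side C5 is the ring carbon between C3 and C1, and C1 carries the breaking bond to N6. On the right-hand side C5 is an inner carbon of the diene.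

Either member's reaction energy is a difference between the separate, relaxed molecules of the two sides: right-hand side less left-hand side; the four numbers rest on the structures optimised at B3LYP-D3(BJ)/def2-SVP, on which the harmonic frequencies are computed at the same level; a difference of 1.0 kcal/mol or less is too close to call; above that, the lower reaction energy is the more negative or less positive one; the level B3LYP-D3(BJ)/def2-SVP and the gas phase are common to the four reaction energies; the conditions behind a free energy are an ideal gas at 1 atm for each molecule, and 298.15 K; two product molecules have more free motion than the one reactant had, and only the free energy counts that gain of entropy.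

For the reaction energy in electronic energy the calculation returns -26.6 kcal/mol for the oxazol-2-yl member and -28.3 kcal/mol for the dimethoxymethyl member; the difference comes to 1.7 kcal/mol, and the lower value belongs to the dimethoxymethyl member.

The oxazol-2-yl member's reaction energy in free energy amounts to -41.5 kcal/mol, the dimethoxymethyl member's to -42.7 kcal/mol; the difference comes to 1.2 kcal/mol, and the lower value belongs to the dimethoxymethyl member.

On paper, the dimethoxymethyl member's reaction forwards and the oxazol-2-yl member's backwards add up to an exchange, whose energy is the dimethoxymethyl member's reaction energy less the oxazol-2-yl member's.

The shifts from electronic energy to free energy are -14.9 kcal/mol (the oxazol-2-yl member) and -14.4 kcal/mol (the dimethoxymethyl member); the difference was -1.7 kcal/mol and becomes -1.2 kcal/mol: a change of 0.5 kcal/mol.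

From 253 reactions of this class 315 pairs were formed and counted: a pair's difference changes by a median of 0.4 kcal/mol, against 14.8 kcal/mol for a reaction energy alone, both as sizes; in eight pairs out of ten the change is 0.8 kcal/mol or less; of 240 pairs with a lower member in electronic energy, that member is still the lower in free energy in 216, the other one in none, and the call is too close in 24; that count includes this pair.

Looking ahead to the next pair of this class, carry the difference in electronic energy over unchanged; eight times out of ten the difference in free energy lies within 0.8 kcal/mol of that; the lower member stays the lower in 216 of 240 pairs that can be ranked; for a single reaction energy the median shift is 14.8 kcal/mol, two times the difference's 0.4 kcal/mol or more; agreement between the two settings is counted; the accuracy of the harmonic treatment is a separate matter.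

This pair's own difference changes by 0.5 kcal/mol between the two settings, within the rule's 0.8 kcal/mol; in electronic energy as in free energy, the lower reaction energy belongs to the dimethoxymethyl member.

How often such an estimate holds was counted on some computed cases of the class; for further cases it may hold less often.

With the geometries unchanged, a better level, ωB97M-V/def2-TZVP, gives electronic reaction energies of -31.9 kcal/mol for the oxazol-2-yl member and -33.1 kcal/mol for the dimethoxymethyl member.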